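`C/[N:6]=[N+:3](\C)[N-:7]C(=O)C(F)(F)F.Cl[C:9]#[CH:5]>>C[N:6]1[N:3](C)[N:7](C(=O)C(F)(F)F)[CH:5]=[C:9]1Cl`

`CC[N-:7]/[N+:3](C)=[N:6]/C.Cl[C:9]#[CH:5]>>CC[N:7]1[N:3](C)[N:6](C)[C:9](Cl)=[CH:5]1`

Taken from left to right as drawn, each of the two reactions is a 1,3-dipolar cycloaddition of an azimine to an alkyne.

Both the trifluoroacetyl member and the ethyl member have the same alkyne on the left-hand side: chloroacetylene, with the chlorine on C9 and the hydrogen on C5. Beside it stands an azimine, a chain of three nitrogens with N3 in the middle. N3 carries a positive formal charge and N7 a negative one, and N6 and N3 each bear a methyl group. N6 is double-bonded to N3. The right-hand side of each reaction is one molecule, with a ring of five atoms: N6, N3, N7, C5 and C9. It has two bonds that the left-hand side lacks, N6-C9 and N7-C5. No bond is lost outright: N6-N3 drops to a single bond, and C9-C5 drops from a triple to a double bond. The formal charges on N3 and N7 are gone. The one group that is changed sits on N7, itself an atom whose bonds change, and it sits there on both sides. In the trifluoroacetyl member, N7 bears the trifluoroacetyl group through its carbonyl carbon; in the ethyl member, it bears the ethyl group through its methylene carbon.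

Lower means further towards the negative; at 1.0 kcal/mol or less apart, two reaction energies are too close to call; for both members the reaction energy is taken between the separate, relaxed molecules of the two sides, right-hand side less left-hand side; the structures of reactants and products were optimised once, at B3LYP-D3(BJ)/def2-SVP, and both levels use them; gas phase and electronic energy are common to the four reaction energies.

The reaction energies at B3LYP-D3(BJ)/def2-SVP are -69.6 kcal/mol (the trifluoroacetyl member) and -60.4 kcal/mol (the ethyl member); the difference comes to 9.2 kcal/mol, and the lower value belongs to the trifluoroacetyl member.

For the reaction energy at B3LYP-D3(BJ)/def2-TZVP the calculation returns -59.1 kcal/mol for the trifluoroacetyl member and -52.6 kcal/mol for the ethyl member: a difference of 6.5 kcal/mol, and the trifluoroacetyl member lies lower.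

The ethyl member's reaction energy less the trifluoroacetyl member's equals the energy of an exchange on paper, in which the ethyl member's reaction runs forwards and the trifluoroacetyl member's backwards.

As the level changes, the trifluoroacetyl member's reaction energy shifts by +10.5 kcal/mol, the ethyl member's by +7.8 kcal/mol: the difference goes from +9.2 kcal/mol to +6.5 kcal/mol, a change of 2.7 kcal/mol.

In this class, where 590 pairs of 390 reactions are counted, a reaction energy shifts by 9.5 kcal/mol in the median, a difference by 1.1 kcal/mol (sizes only); eight in ten differences change by 1.8 kcal/mol at most; of 463 pairs with a lower member at B3LYP-D3(BJ)/def2-SVP, that member is still the lower at B3LYP-D3(BJ)/def2-TZVP in 425, the other one in none, and the call is too close in 38; this pair was itself counted for the class.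

Looking ahead to the next pair of this class, the difference at B3LYP-D3(BJ)/def2-SVP serves as the estimate at B3LYP-D3(BJ)/def2-TZVP, to within 1.8 kcal/mol eight times out of ten; in 425 of the 463 ranked pairs the lower member stays the same; a difference changes by 1.1 kcal/mol in the median, a reaction energy on its own shifts by 9.5 kcal/mol: at least twice as much; whether either level is right in itself, these counts do not say.

Held against that rule, this pair's difference changes by 2.7 kcal/mol, outside the rule's 1.8 kcal/mol; the trifluoroacetyl member stays the lower member, at B3LYP-D3(BJ)/def2-SVP and at B3LYP-D3(BJ)/def2-TZVP.

How often such an estimate holds was counted on some computed cases of the class; for further cases it may hold less often.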